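Across `C([CH:4]=[CH2:1])Oc1c(c[nH]c([c:6]1)=O)[C@@H]1[C@@H](C(O)=O)CCCC1>>C1Oc2c(c[nH]c(=O)[c:6]2[CH2:1][CH:4]1)[C@@H]1[C@H](CCCC1)C(O)=O`, C6 is a ring carbon that bears no hydrogen, and it stands between the ring carbonyl carbon and the ring carbon carrying the ether oxygen. That oxygen carries a methylene group, the methylene group is bonded to C4, and C4 is doubly bonded to the terminal carbon C1. The cyclohexane ring with its carboxylic acid group is attached to the ring carbon on the far side of the ether-bearing carbon. The new bond C1-C6 forms, and C1-C4 falls to a single bond. As drawn, the product has its radical centre at C4.

Read left to right, the step is a six-membered ring closure by an aryl radical onto an allyl group.

The forecaster expected a small intrinsic barrier because an aryl radical should be very reactive. It also expected the conversion of the pi bond into a sigma bond to be strongly exothermic. The forecaster reasoned that twisting the short tether through the ether oxygen would add to the barrier. It assumed that freezing the rotors of the allyl chain would add a further free-energy penalty. The forming bond should be long at an early transition state. The forecaster thought the ring constraint would keep that bond slightly shorter than in an open addition.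

How far do the two bonds differ from their values in the drawn structures? In the calculation, the reactant has C1-C4 measuring 1.32 Å at the path's start. The computed saddle point has C1-C6 of length 2.34 Å in the transition structure, beside a C1-C4 distance of 1.34 Å in the transition structure. For the new bond, the guess of 2.33 Å for C1-C6 proved 0.01 Å too short. The product has C1-C6 measuring 1.50 Å at the product end of the path, beside a C1-C4 distance of 1.48 Å at the product end.

How high is the step? For the energies, the scale is gas-phase free energy (1 atm, 298 K, low modes treated after Grimme), from the starting minimum. OrbMol v2 (a neural network potential) provided the energies and geometries. The calculation assigns the ring closure a 4.8 kcal/mol barrier. The blind forecast of 8.0 kcal/mol for the barrier was 3.2 kcal/mol too high. The energy balance of the step is a -41.9 kcal/mol reaction energy between the path's two minima. The barrier rests on a single starting conformer. The potential mimics ωB97M-V with def2-TZVPD.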